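`C[C@@H:9](c1ccc([N+](=O)[O-])cc1)[CH2:1][O:4][CH:7]=[O:2]>>C[C:9](c1ccc([N+](=O)[O-])cc1)=[CH2:1].[O:4]=[CH:7][OH:2]`

`CCO[C@H:9](C)[CH2:1][O:4][CH:7]=[O:2]>>CCO[C:9](C)=[CH2:1].[O:4]=[CH:7][OH:2]`

The pair shown is made of two reactions of a single class: each time, from left to right as drawn, an ester pyrolysis (syn elimination of an acid from a carboxylic or carbonic ester).

The 4-nitrophenyl member and the ethoxy member share the same named atoms, the same formate end and the same methyl group on C9. In each member the left-hand side is a single molecule, a formate ester: C9 carries H9 and is bonded to the methylene carbon C1, C1 is bonded to O4, O4 to the formyl carbon C7, and C7 is double-bonded to O2. In each member the right-hand side is two molecules, formic acid and an alkene. For both members, the H9-O2 bond forms, and the H9-C9 and C1-O4 bonds break. C9-C1 rises to a double bond, O4-C7 rises to a double bond, and C7-O2 drops to a single bond.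

The one group that is changed stands on C9, an atom whose bonds change, on both sides of the reaction. In the 4-nitrophenyl member, C9 carries a 4-nitrophenyl group, bonded through a ring carbon, and the nitro group stands on the ring position para to that carbon. In the ethoxy member, C9 carries an ethoxy group, bonded through its oxygen atom. On the left-hand side this group shares C9 with H9, C1 and the methyl group; on the right-hand side it stands on the alkene carbon C9, which is double-bonded to C1.

A difference of 1.0 kcal/mol or less is too close to call; above that, the lower reaction energy is the more negative or less positive one; structures are not part of the comparison: reactants and products are those optimised at B3LYP-D3(BJ)/def2-SVP for both levels; the reaction energies compared are electronic ones, for the gas phase; both reaction energies are defined alike: the difference between the separate, relaxed molecules of the two sides, with the left-hand side subtracted.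

The reaction energies at M06-2X/def2-TZVP are 14.5 kcal/mol (the 4-nitrophenyl member) and 9.9 kcal/mol (the ethoxy member); the difference comes to 4.6 kcal/mol, and the lower value belongs to the ethoxy member.

The 4-nitrophenyl member has a reaction energy of 14.8 kcal/mol at ωB97M-V/def2-TZVP, the ethoxy member one of 9.3 kcal/mol; the ethoxy member's reaction energy is the lower of the two, by 5.5 kcal/mol.

Run the ethoxy member's reaction forwards and the 4-nitrophenyl member's backwards, on paper: the energy of that exchange is the ethoxy member's reaction energy less the 4-nitrophenyl member's.

From M06-2X/def2-TZVP to ωB97M-V/def2-TZVP, +0.3 kcal/mol is the shift of the 4-nitrophenyl member's reaction energy and -0.6 kcal/mol that of the ethoxy member's; with its sign, the difference is -4.6 kcal/mol before and -5.5 kcal/mol after the change, 0.9 kcal/mol apart.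

From 216 reactions of this class 202 pairs were formed and counted: signs aside, the median is 0.3 kcal/mol for a reaction energy's shift and 0.3 kcal/mol for a difference's change, and 0.8 kcal/mol bounds the change in eight pairs out of ten; 122 pairs can be ranked at M06-2X/def2-TZVP, and at ωB97M-V/def2-TZVP the ranking is unchanged in 110, reversed in none and lost, as too close, in 12; the pairs counted for the class include this pair.

If a pair is a new one of this class, carry the difference at M06-2X/def2-TZVP over unchanged; eight times out of ten the difference at ωB97M-V/def2-TZVP lies within 0.8 kcal/mol of that; the lower member stays the lower in 110 of 122 pairs that can be ranked; single reaction energies are shifted no more than differences in this class: 0.3 kcal/mol against 0.3 kcal/mol in the median; what is measured is the change of level, not the error of either level.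

For this pair the rule is off by 0.9 kcal/mol, a miss outside the 0.8 kcal/mol that covers eight pairs in ten; the ranking is the same both times: the ethoxy member lies lower at M06-2X/def2-TZVP and at ωB97M-V/def2-TZVP.

How often such an estimate holds was counted on some computed cases of the class; for further cases it may hold less often.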